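`C[C:7](=[O:6])[C:5](c1ncco1)=[C:1]=[O:2].CO[C:3]#[CH:8]`

The bonds that have to be made are O6-C3 and C1-C8, and the whole job as drawn is `C[C:7](=[O:6])[C:5](c1ncco1)=[C:1]=[O:2].CO[C:3]#[CH:8]>>CO[c:3]1[o:6][c:7](C)[c:5](-c2ncco2)[c:1](=[O:2])[cH:8]1`. The ketene is `CC(=O)C(=C=O)c1ncco1`, the alkyne is `C#COC`, and the product is `COc1cc(=O)c(-c2ncco2)c(C)o1`. The step drawn here, read from left to right, is a [4+2] cycloaddition of an alpha-oxoketene with an alkyne to a 4H-pyran-4-one.

Start with the ketene. C1 is its central carbon, double-bonded to O2 on one side and to C5 on the other. C5 is the substituted end of the ketene, and it bears two groups: an oxazole ring, joined through the ring carbon that lies between the nitrogen and the oxygen, and an acetyl group. That acetyl group is where the other two atoms of interest sit: C7 is its carbonyl carbon, with a methyl group on it, and O6 is its carbonyl oxygen. The four atoms O6, C7, C5 and C1 therefore run in a chain, with double bonds at O6-C7 and C5-C1 and a single bond at C7-C5.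

The alkyne is methoxyacetylene. C3 bears the methoxy group through its oxygen, C8 is the terminal carbon with its one hydrogen, and C3-C8 is the triple bond.

Now join the ends of the chain to the alkyne. O6 bonds to C3, the carbon with the methoxy group, and C1 bonds to C8, the carbon with the hydrogen. Two bonds form, and as drawn none breaks outright. The rest is a reshuffling of bond orders: O6-C7 drops to a single bond, C5-C1 drops to a single bond, C7-C5 rises to a double bond, and C3-C8 goes from a triple to a double bond. C1 keeps O2 as a carbonyl group, now the ketone of the new ring.

Read round the product, the six-membered ring runs C3, O6, C7, C5, C1, C8. The ketene brings four of those atoms and the alkyne brings two. On the finished ring, C3 bears the methoxy group, C8 its hydrogen, C7 its methyl group, C5 the oxazole ring and C1 the carbonyl oxygen O2, while O6 is the ring oxygen.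

At B3LYP-D3(BJ)/def2-SVP in the gas phase: electronic energies, counted from the complex of the two partners; a bond's progress is the share made of its change in Wiberg bond order between the path's two ends. The barrier comes to 12.0 kcal/mol, the reaction energy to -66.0 kcal/mol. The saddle point has O6-C3 at 2.62 Å (bond order 0.03) and C1-C8 at 2.11 Å (bond order 0.31). On the mean the two forming bonds have come 15% of their way at the saddle point; the 244 steps of its class computed alike show a median of 24%, eight of ten between 15% and 27%: this step lies at the lower edge of that span, within a point of its end. These steps split at their median reaction energy, -58.4 kcal/mol: the more downhill half has its saddle points at a median of 23%, the other half at 25%: in this class the bonds have come less far at the saddle points of the more downhill steps; this step is of the more downhill half. Three classes, computed alike and ordered by their median reaction energies, each with that median and, behind it, the median of how far the bonds have come at its saddle points: this step's class, 244 steps: -58.4 kcal/mol, 24%; a concerted [3,3] rearrangement of an O-allylic thiono compound to the S-allylic thiolo compound, 38 steps: -10.3 kcal/mol, 43%; a Cope rearrangement, 509 steps: -2.0 kcal/mol, 49%. Of every 100 steps of this step's class 0 have the bond in O6-C3's place further along at the saddle point, 67 the one in C1-C8's place, and in 33 the two are level or no call can be made; in this step C1-C8 is the further along. In this step's class the bonds have come within 9 points of the class's median in eight of ten or more of the steps: so much to allow for on a next step of the class; less far the more downhill that next step is.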